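The groups on and next to the reacting atoms can be read straight from the drawing: `[H]/[N:3]=[C:2](\C)N.C=[CH:5][N:1](C)C>>C=[CH:5][NH:3][C:2](C)(N)[N:1](C)C`. A class here gathers steps in which the same bonds change; in this step two carbon-nitrogen bonds form, a carbon-nitrogen bond breaks and a carbon-nitrogen double bond becomes a single bond; its fellow members are steps that start from two molecules, from a public data set, recomputed here. Of a structure only the changing bonds, and which of them have an atom in common, decide on membership; 10 non-hydrogen atoms is the largest member's size.

The molecule `[H]/[N:3]=[C:2](\C)N` is an amidine. Its central carbon, C2, carries a methyl group and an amino group, and a double bond joins it to N3, which carries one hydrogen. The other molecule, `C=[CH:5][N:1](C)C`, is a vinyl amine. Its nitrogen, N1, carries two methyl groups and is joined to C5, the vinyl carbon with one hydrogen, whose neighbour is a terminal methylene. The reacting atoms therefore come from both molecules: C2 and N3 from the amidine, N1 and C5 from the vinyl amine. N1-C5 breaks, N1-C2 forms, C5-N3 forms and C2-N3 drops to a single bond. The reacting atoms N1, C2, N3 and C5 form a ring of four atoms at the saddle point. In the product, `C=[CH:5][NH:3][C:2](C)(N)[N:1](C)C`, C2 has four single bonds, to its methyl group, its amino group, N3 and the dimethylamino nitrogen N1, and N3 bears one hydrogen and the vinyl group.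

Measured from the separated molecules, the two barriers share one level, B3LYP-D3(BJ)/def2-SVP in the gas phase, which also gave geometries and harmonic frequencies; in this class two molecules meet at the saddle point. Vibrations keep half a quantum each even at absolute zero: the zero-point energy; its change on the way to the saddle point goes into the barrier. This step's barrier: 64.3 kcal/mol in electronic energy, 64.9 kcal/mol with zero-point energy; the correction is +0.6 kcal/mol. Counted over 102 of the class's steps, the correction has a median of +1.2 kcal/mol; the middle four fifths reach from +0.1 kcal/mol to +1.9 kcal/mol; the step told here lies inside that range. With only the electronic barrier of a further step in hand: add 1.2 kcal/mol, keep 1.1 kcal/mol as margin; at least four of five counted steps lay inside. Here: 65.5 kcal/mol by the sum, 64.9 kcal/mol by the calculation: 0.6 kcal/mol apart, inside the margin.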